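`CCC(=O)c1ccc[n:9][c:5]1[N:8]=[N+:2]=[N-:6]`

What sits on the reacting atoms? In the pyridine ring, C5 carries the azide chain, which runs N8, N2, N6. One ring neighbour of C5 is the ring nitrogen N9, and the other ring neighbour carries the propanoyl group. The chain end N6 and the ring atom N9 are both within the same small stretch of the molecule.

What does the step do to them? Drawn in full, it is `CCC(=O)c1ccc[n:9][c:5]1[N:8]=[N+:2]=[N-:6]>>CCC(=O)c1ccc[n:9]2[c:5]1[n:8][n:2][n:6]2`. The step drawn here, read from left to right, is an azide-tetrazole ring closure.

Which bonds are at stake? N9-N6 forms, and no bond breaks as drawn. The product keeps the six-membered ring and fuses to it a five-membered ring of four nitrogens and one carbon.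

How hard should the closure be? The forecaster reasoned that the lone pair on N9 attacks N6 as a nucleophile. It reasoned that the propanoyl group draws electron density from the ring and from N9, and that a weaker donor should close more slowly. It expected further costs from bending the azide out of its linear shape and from disturbing the electron sextet of the pyridine ring.

How far should the product fall below the azide? The forecaster expected a gain from the new sigma bond and from a second ring of the same electronic kind. It judged that the closure pays for this with the delocalised bonding of the azide and, mistakenly, with a formal positive charge on the bridgehead N9, which is formally neutral in the drawn product. On that premise, the propanoyl group should add to that second cost. The closure should end below the azide, with these costs trimming the margin.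

What height does the calculation give? Here barriers are counted from the reactant at its lowest located minimum; unless something else is named they are given in electronic energy, in the gas phase, at ωB97M-V/def2-TZVP//B3LYP-D3(BJ)/def2-SVP. The azide faces a barrier of 18.9 kcal/mol in electronic energy above the reactant at its lowest located minimum at ωB97M-V/def2-TZVP//B3LYP-D3(BJ)/def2-SVP in the gas phase. The blind forecast of 21.0 kcal/mol for the barrier in electronic energy above the reactant at its lowest located minimum at ωB97M-V/def2-TZVP//B3LYP-D3(BJ)/def2-SVP in the gas phase came out 2.1 kcal/mol too high.

Does that height depend on the level? Keeping the structures of the saddle point and of the minima on both sides as B3LYP-D3(BJ)/def2-SVP gave them, the barrier in electronic energy above the reactant at its lowest located minimum in the gas phase is 19.0 kcal/mol at B3LYP-D3(BJ)/def2-SVP, 19.1 kcal/mol at B3LYP-D3(BJ)/def2-TZVP, 19.3 kcal/mol at PBE0-D3(BJ)/def2-SVP, 20.4 kcal/mol at ωB97X-D/def2-SVP and 18.9 kcal/mol at ωB97M-V/def2-TZVP. For the basis set, in electronic energy in the gas phase, the change from B3LYP-D3(BJ)/def2-SVP to B3LYP-D3(BJ)/def2-TZVP//B3LYP-D3(BJ)/def2-SVP moves the barrier, counted from the reactant at its lowest located minimum, by 0.1 kcal/mol, which counts as about the same. For a second functional, in electronic energy in the gas phase, the change from B3LYP-D3(BJ)/def2-SVP to PBE0-D3(BJ)/def2-SVP//B3LYP-D3(BJ)/def2-SVP moves the barrier, counted from the reactant at its lowest located minimum, by 0.4 kcal/mol, which counts as about the same. For a third, in electronic energy in the gas phase, the change from B3LYP-D3(BJ)/def2-SVP to ωB97X-D/def2-SVP//B3LYP-D3(BJ)/def2-SVP raises the barrier, counted from the reactant at its lowest located minimum, by 1.4 kcal/mol.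

Does a surrounding continuum move it? Two settings use one solvent. Going from the gas phase to a conductor-like polarizable continuum model of toluene at B3LYP-D3(BJ)/def2-SVP, in electronic energy, moves the barrier, counted from the reactant at its lowest located minimum, by 0.3 kcal/mol, which counts as about the same. Then going from the gas phase to the SMD (solvation model based on density) continuum model of toluene at B3LYP-D3(BJ)/def2-SVP, in electronic energy, moves the barrier, counted from the reactant at its lowest located minimum, by 0.9 kcal/mol, which counts as about the same. Two further settings use another solvent. Going from the gas phase to a conductor-like polarizable continuum model of acetonitrile at B3LYP-D3(BJ)/def2-SVP, in electronic energy, moves the barrier, counted from the reactant at its lowest located minimum, by 0.6 kcal/mol, which counts as about the same. Then going from the gas phase to the SMD (solvation model based on density) continuum model of acetonitrile at B3LYP-D3(BJ)/def2-SVP, in electronic energy, lowers the barrier, counted from the reactant at its lowest located minimum, by 1.3 kcal/mol.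

Where does the step lead? The closure ends with a reaction energy of -6.7 kcal/mol in electronic energy between the minima at the two ends of the path at ωB97M-V/def2-TZVP//B3LYP-D3(BJ)/def2-SVP in the gas phase. The two sides have a reaction energy of -6.7 kcal/mol in electronic energy between the separate, relaxed molecules of the two sides at ωB97M-V/def2-TZVP//B3LYP-D3(BJ)/def2-SVP in the gas phase. The same path also has a reaction energy of -0.9 kcal/mol in electronic energy between the minima at the two ends of the path at B3LYP-D3(BJ)/def2-SVP in the gas phase. The blind forecast of -3.0 kcal/mol for the reaction energy in electronic energy between the separate, relaxed molecules of the two sides at ωB97M-V/def2-TZVP//B3LYP-D3(BJ)/def2-SVP in the gas phase came out 3.7 kcal/mol too high.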